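`C/[C:7](C[C:2](=O)[OH:9])=[CH:3]\N`

Three bonds have to change, whichever member is taken. C2-C7 forms, C3-O9 forms, and C2-O9 breaks. Read from `C/[C:7](C[C:2](=O)[OH:9])=[CH:3]\N>>C[C:7]1([CH:3](N)[OH:9])C[C:2]1=O`, the hydroxyl oxygen O9 leaves the carboxyl carbon C2 and ends up on C3, while C2 closes onto C7 to give a three-membered ring that keeps its carbonyl group. The reacting atoms C2, C7, C3 and O9 make a ring of four atoms at the transition state. C7-C3, drawn as a double bond in the reactant, drops to a single bond.

What is changed? In the hydrogen member, `C/[C:7](=[CH:3]\N)C[C:2](=O)[OH:9]`, C3 bears a hydrogen beside its amino group. In the methyl member, `C/[C:3](N)=[C:7](/C)C[C:2](=O)[OH:9]`, that hydrogen is replaced by a methyl group. The change sits directly on C3, an atom that takes up a new bond to O9.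

What has to be known, then? How high is the climb in each member? Does C3-O9, the bond at the substituted carbon, stand differently at the two transition states? And where does each step end?

A climb needs a convention: barriers are counted from the minimum at the reactant end of the path; unless something else is named they are given in electronic energy, in the gas phase, at ωB97M-V/def2-TZVP//B3LYP-D3(BJ)/def2-SVP. With that settled, the calculation gives that from the hydrogen member to the methyl member the barrier in electronic energy above the minimum at the reactant end of the path at ωB97M-V/def2-TZVP//B3LYP-D3(BJ)/def2-SVP in the gas phase goes down by 3.1 kcal/mol, from 73.3 kcal/mol to 70.2 kcal/mol.

Now the transition states, and a word on the yardstick: the bond orders are of Wiberg's kind, in the IAO basis, at B3LYP-D3(BJ)/def2-SVP. The methyl group is on C3. How does C3-O9 stand against the ring-closing bond? The calculation finds that at the transition state of the hydrogen member, C2-C7 is further along than C3-O9. For the other member it finds that at the transition state of the methyl member, C2-C7 is further along than C3-O9.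

Next comes the bond that has to go, C2-O9. By the calculation, at the transition state of the hydrogen member, C2-O9 is less advanced than C2-C7. Likewise, C2-C7 is further along than C2-O9 at the transition state of the methyl member.

Where along the path do these saddle points lie? According to the calculation, the transition state is central in both members. And bond by bond, member against member? The calculation shows that the two members are about the same in the mean share of their change in bond order that the three forming and breaking bonds have made, the share of its change in bond order that C2-C7 has made, the share of its change in bond order that C3-O9 has made, the share of its change in bond order that C2-O9 has made and the synchronicity, all at the transition state.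

Where does each step end? Here the calculation gives that the reaction energy in electronic energy between the minima at the two ends of the path at ωB97M-V/def2-TZVP//B3LYP-D3(BJ)/def2-SVP in the gas phase for the methyl member, 36.7 kcal/mol, is lower than that for the hydrogen member, 39.3 kcal/mol.

One question is left: what do the climbs come to at the level of the geometries themselves? There the calculation gives a barrier of 72.8 kcal/mol in electronic energy above the minimum at the reactant end of the path at B3LYP-D3(BJ)/def2-SVP in the gas phase for the hydrogen member. Beside it the calculation gives a barrier of 70.2 kcal/mol in electronic energy above the minimum at the reactant end of the path at B3LYP-D3(BJ)/def2-SVP in the gas phase for the methyl member.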